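Both sides of this step carry the same bonds and the same drawing: a pyridine ring with a chlorine and a methylene bearing the sulfonamide nitrogen, joined to a fluorophenyl ring, `C(F)(F)(c1cc(cc(c1)C(F)(F)F)S(N[CH2:8][c:9]1c(Cl)nc[cH:10][c:3]1-[c:2]1[c:4]([F:1])ccc[cH:6]1)(=O)=O)F`. No bond forms or breaks: this is the passage of two linked aromatic rings through one plane. The bond we follow on the board is C3-C2. The source of the energies and structures is a neural network potential named OrbMol v2. Around C3-C2, C4 bears a fluorine, C6 bears a hydrogen, C9 bears a methylene carbon and C10 bears a hydrogen. Going through the plane brings C9 past C6 and C10 past C4.

The forecaster, holding only the drawing and the motion, judged this flat form the kinder of the pair, with the large group facing a hydrogen and the fluorine facing the other hydrogen. Both edges were still crowded at once, and the forecaster saw that the inter-ring bond could not relieve the pressure by bending away from either edge. Near the plane the methylene at C9 was thought to press against the hydrogen on C6, with the chlorine on the neighbouring ring carbon buttressing it and keeping it from leaning away. The forecaster pictured that methylene turning its nitrogen out of the ring plane and aiming H8 roughly at the other ring, while the rings splayed apart, puckered a little and the central bond stretched. The fluorine against H10 was judged the milder contact, the methylene against hydrogen the costly one, and partial conjugation in the flat form earned little credit. A contact from the sulfonamide hydrogen to the twisted ring or fluorine at the start, lost on the way, was taken to add a little more. From all this the forecaster settled on a moderate barrier and a start strongly twisted but short of perpendicular.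

Now we turn to the calculation. The potential stands in for ωB97M-V/def2-TZVPD. We begin with the geometry. At the saddle point the twist of one ring against the other comes to 9°; it is about 55° in the form it leaves and about 80° in the form it reaches. For the twist at the start the guess came to 64°, about 9° too wide. At the transition state the torsion angle C9-C3-C2-C4 comes to 169°. On the board we mark H8 on the methylene at C9, H6 on C6, H10 on C10 and F1 on C4. On the edge where C9 faces C6, the closest contact at the saddle point is H8···H6 at 1.73 Å. Where C10 passes C4, the nearest approach is H10···F1 at 1.96 Å. C3-C2 runs from 1.49 Å in the form it leaves to 1.51 Å in the transition state and to 1.49 Å in the form it reaches. The angle C3-C2-C4 is 121° in the form it leaves, 123° at the transition state and 120° in the form it reaches. Barriers count from the starting minimum, in gas-phase electronic energy, if nothing else is said. We find a climb of 13.0 kcal/mol in electronic energy to the saddle point. The path started from one starting conformer. The forecast of 10.0 kcal/mol for the barrier in electronic energy proved 3.0 kcal/mol too low. Our tally then carries a barrier of 11.8 kcal/mol in electronic energy for the way back. The step ends 1.2 kcal/mol above its start in electronic energy. We write beside it 14.0 kcal/mol as the free energy of activation at 298 K (Grimme's treatment of low modes). In free energy at 298 K, end minus start is 0.4 kcal/mol. A second flat form, C9 beside C4, was left out.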